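`C[Si](C)(C)[C@@H:6]1[CH2:5][C:8](C(F)(F)F)=[N:2]1`

A trimethylsilyl group and one hydrogen sit on C6, a trifluoromethyl group sits on C8, and C5 carries two hydrogens, in the reaction `C[Si](C)(C)[C@@H:6]1[CH2:5][C:8](C(F)(F)F)=[N:2]1>>C[Si](C)(C)/[CH:6]=[N:2]\[C:8](C(F)(F)F)=[CH2:5]`. The starting material is a ring of four atoms, three carbons and one nitrogen, with a single double bond in it, between carbon and nitrogen. C5 stands between C6 and C8 in the ring. N2 bears no group of its own: it is double-bonded to C8 and singly bonded to C6. Both ring carbons that flank N2 carry a group, and the methylene carbon C5 sits between them on the far side of the ring. The one bond that breaks is C5-C6, and the ring opens there. In the same step C5-C8 rises to a double bond, which leaves C5 as a methylene end of an open chain. N2-C6 rises to a double bond as well, and C6, bearing the trimethylsilyl group and one hydrogen, becomes the other end of that chain. C8-N2 drops to a single bond, the link between the two double bonds of the product.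

For this reaction's class there is a card (a summary in numbers, counted over reactions of one class), made from 40 reactions that we computed ourselves; as drawn, each is a four-electron ring opening of a 1-azetine; these reactions all start from a 1-azetine with a trifluoromethyl group at position 2 and a group at position 4; for each the path counted is the one that forms the new carbon-nitrogen double bond in the (Z) form. At ωB97M-V/def2-TZVP//B3LYP-D3(BJ)/def2-SVP in the gas phase, all energies are electronic; a barrier counts from the minimum at the reactant end of the path. The barriers on the card centre on a median of 39.2 kcal/mol and, for eight of ten, stay between 36.0 kcal/mol and 41.2 kcal/mol. For a member left out, the estimate by the others' median lies 1.6 kcal/mol from its calculated barrier on the mean; it comes within two kcal/mol for 72% of the members. Left out in its turn, this reaction is given 39.2 kcal/mol. This reaction's own calculation finds a barrier of 33.4 kcal/mol. This barrier lies under the lower end of the span in which eight of ten of the card's barriers lie. The estimate is 5.8 kcal/mol too high; this miss is larger than the card's mean error, 1.6 kcal/mol. At the saddle point, C5-C6 spans 2.13 Å to 2.16 Å over the card's middle eight tenths, is estimated at 2.15 Å and calculated at 2.14 Å.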